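In `C[CH:7](N)[O:8][CH:4]=O`, C7 carries a methyl group, an amino group and H7, and O8 joins it to C4, the carbon of a formyl group. C7 thus holds both a nitrogen and an oxygen, and C4 has two oxygen neighbours, O8 and the formyl oxygen. The step as drawn is `C[CH:7](N)[O:8][CH:4]=O>>C[C:7](N)=[O:8].O=[CH2:4]`. H7 leaves C7 and ends on C4, where C4-H7 is a new bond. C7-H7 breaks and C4-O8 breaks, while C7-O8 rises to a double bond. Two products result: `C[C:7](N)=[O:8]`, which keeps C7 with its methyl and amino groups, and `[CH2:4]=O`, which holds C4 and H7. At the saddle point C4, H7, C7 and O8 form a ring of four atoms. The saddle point and the minima on both sides were optimised at B3LYP-D3(BJ)/def2-SVP in the gas phase, and every other level enters as a single point on those optimised structures. How high is the barrier to this hydrogen transfer? What does each other level give for this one saddle point, and how far does each number stand from that of the geometry's own level?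

The level is B3LYP-D3(BJ)/def2-SVP in the gas phase and the energies are given in electronic energy, unless something else is named; a barrier is counted from the minimum at the reactant end of the path. For the step as drawn, the calculation arrives at a barrier of 54.9 kcal/mol in electronic energy above the minimum at the reactant end of the path at B3LYP-D3(BJ)/def2-SVP in the gas phase. One single point yields a barrier of 55.1 kcal/mol in electronic energy above the minimum at the reactant end of the path at B3LYP/def2-SVP//B3LYP-D3(BJ)/def2-SVP in the gas phase. A second gives a barrier of 59.2 kcal/mol in electronic energy above the minimum at the reactant end of the path at M06-2X/def2-TZVP//B3LYP-D3(BJ)/def2-SVP in the gas phase. A third comes to a barrier of 58.2 kcal/mol in electronic energy above the minimum at the reactant end of the path at ωB97M-V/def2-TZVP//B3LYP-D3(BJ)/def2-SVP in the gas phase.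

What separates the two ends of the path? The optimised structures carry a reaction energy of 5.3 kcal/mol in electronic energy between the minima at the two ends of the path at B3LYP-D3(BJ)/def2-SVP in the gas phase. The single points, taken in the same sequence, open with a reaction energy of 4.5 kcal/mol in electronic energy between the minima at the two ends of the path at B3LYP/def2-SVP//B3LYP-D3(BJ)/def2-SVP in the gas phase. The next entry is a reaction energy of 8.4 kcal/mol in electronic energy between the minima at the two ends of the path at M06-2X/def2-TZVP//B3LYP-D3(BJ)/def2-SVP in the gas phase. The sequence closes with a reaction energy of 6.9 kcal/mol in electronic energy between the minima at the two ends of the path at ωB97M-V/def2-TZVP//B3LYP-D3(BJ)/def2-SVP in the gas phase.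

There remains the barrier at each single point, measured from the barrier at the geometry's own level and again in the same sequence. To begin, set against B3LYP-D3(BJ)/def2-SVP, B3LYP/def2-SVP//B3LYP-D3(BJ)/def2-SVP moves the barrier, counted from the minimum at the reactant end of the path, by 0.1 kcal/mol, which counts as about the same, both in electronic energy in the gas phase. Next, set against B3LYP-D3(BJ)/def2-SVP, M06-2X/def2-TZVP//B3LYP-D3(BJ)/def2-SVP raises the barrier, counted from the minimum at the reactant end of the path, by 4.3 kcal/mol, both in electronic energy in the gas phase. Finally, set against B3LYP-D3(BJ)/def2-SVP, ωB97M-V/def2-TZVP//B3LYP-D3(BJ)/def2-SVP raises the barrier, counted from the minimum at the reactant end of the path, by 3.3 kcal/mol, both in electronic energy in the gas phase.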